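`C[C@@H:7]1[S:4][CH:6]=[C:3]1C(=O)C(F)(F)F`

A methyl group sits on C7 and a trifluoroacetyl group sits on C3 in the step `C[C@@H:7]1[S:4][CH:6]=[C:3]1C(=O)C(F)(F)F>>C/[CH:7]=[C:3](\C(=O)C(F)(F)F)[CH:6]=[S:4]`. The step drawn here, read from left to right, is a four-electron ring opening of a 2H-thiete. The reactant `C[C@@H:7]1[S:4][CH:6]=[C:3]1C(=O)C(F)(F)F` is a four-membered ring of one sulfur and three carbons, and its one ring double bond joins C6 and C3. C7 is a stereocentre in this ring, and S4 is a ring sulfur with two single bonds to carbon. The product `C/[CH:7]=[C:3](/[CH:6]=[S:4])C(=O)C(F)(F)F` is an open-chain isomer of the reactant, with a carbon-carbon double bond and a thioaldehyde group, whose carbon is C6 and whose sulfur is S4. Neither molecule carries a formal charge.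

One bond of the drawing is gone: S4-C7 breaks, and the ring opens. No pair of atoms that is unbonded in the reactant is bonded in the product. Among the bonds that remain, C3-C7 rises to a double bond, S4-C6 rises to a double bond, and C6-C3 drops to a single bond. C7 is a doubly bonded alkene carbon in the product, with no stereocentre there. S4 is a terminal atom, bonded to C6 alone. Across the new C3-C7 double bond, the drawing puts the methyl group on the same side as the trifluoroacetyl group and on the opposite side from the thioaldehyde group.

Energies, geometries and harmonic frequencies alike come from B3LYP-D3(BJ)/def2-SVP, gas phase; throughout this class one molecule becomes another; the two reaction energies told here are taken between the reactant and the product, each at its lowest located minimum, as the product side's energy less the reactant side's; free energies are for ideal gases at 298.15 K, each species at 1 atm; the entropy term of a correction is minus that temperature times the change of entropy, so a loss of entropy gives it a plus sign. This step has an electronic reaction energy of 2.0 kcal/mol; in free energy it stands at 1.0 kcal/mol: a correction of -1.0 kcal/mol. The entropy term alone comes to -0.8 kcal/mol: as many molecules leave as entered, and what changes is mostly vibration; beside the entropy term stands -0.2 kcal/mol of zero-point energy and thermal enthalpy. Whatever the class, over 17,607 computed steps in which one molecule becomes another, the largest with 26 non-hydrogen atoms, the middle one of the corrections is +0.1 kcal/mol; four in five stay between -1.6 kcal/mol and +3.1 kcal/mol; for a step whose class is not counted, that gives the rule by the count of molecules: the electronic reaction energy as it stands, margin 3.0 kcal/mol. In this one class 106 steps are counted: median correction -1.0 kcal/mol, four fifths of them between -1.6 kcal/mol and -0.2 kcal/mol; this step lies inside that range. On a further step of the class the estimate of the reaction energy in free energy is its electronic reaction energy less 1.0 kcal/mol, with a margin of 0.8 kcal/mol (how far that range reaches from its median: at least four in five of the counted steps stay within that margin); both margins are on the correction between the two kinds of energy, neither on the level's own error; 0.8 kcal/mol on a median correction of 1.0 kcal/mol: more than half: what the class adds for a further step is the direction of the correction more than a number. Here the rule by the count of molecules leaves 2.0 kcal/mol as it stands, and the calculation gives 1.0 kcal/mol: a gap of 1.0 kcal/mol, inside that rule's margin of 3.0 kcal/mol. With the class's median, 2.0 kcal/mol less 1.0 kcal/mol, the estimate for this step, 1.0 kcal/mol, meets the computed value to the tenth; of the two the class's rule lands nearer.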